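How high is the barrier for this step? We start from the drawing: `[Rh+2:2]<-1<-2<-3<-4(<-[c]5(C)[c]1(C)[c-]2([c]3([c]45C)C)C)(<-[n:5]1c(-c2ncs[cH:4]2)ncc(c1O)C(=O)NC(C)(c1ccccc1)C)[O:1]C(C)=[O:6]>>[Rh+2:2]<-1<-2<-3<-45(<-[n:5]6c(O)c(cnc6-c6ncs[c:4]65)C(=O)NC(c5ccccc5)(C)C)(<-[O:1]=C(C)[OH:6])<-[c]5(C)[c]4([c]1(C)[c]3(C)[c-]52C)C` The step is a metalation of an aromatic carbon by rhodium, with the proton passed to a bound carboxylate. As drawn, Rh2-C4 and H4-O6 form, and C4-H4 breaks. The coordinates and energies were produced by OrbMol v2, a neural network potential. The ligands of Rh2 at the start include pentamethylcyclopentadienyl and acetate. We see O1 on the metal and O6 at the far end of the acetate, with H4 on C4 of the thiazole ring, where C4 is bonded to the ring sulfur. N5 sits in the six-membered ring joined to that thiazole, and a bond from Rh2 to C4 closes a five-membered ring through N5. A hydroxyl group and an amide chain with its phenyl ring hang from the six-membered ring. Though it is not drawn, at the start C4 is in contact with Rh2. Opening the carboxylate chelate comes before this step and is not in the barrier.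

A blind forecast came first, and the forecaster saw the kind of step, the drawing and a short note on the start, and no number. The forecaster reasoned that the pentamethylcyclopentadienyl ring kept rhodium electron-rich while the cationic charge kept it electrophilic enough to hold C4 in a pre-formed contact, and that N5 already anchored the substrate, leaving little reorganisation to do. The forecaster took the start as the close-contact minimum, with the cost of bringing the arene to the metal outside the barrier. It judged that O6 needed only a modest swing to reach H4, and that C4, next to ring sulfur in an electron-poor heteroarene, carried a fairly acidic H4, which pointed to a low barrier, held up by the crowded metal and the loss of a strong metal-acetate bond. At the transition state it pictured the proton roughly shared between C4 and O6, slightly early in its transfer, with Rh2-C4 near its final length but still a little stretched. It judged the end modestly downhill, as a metal-oxygen anionic bond gave way to a metal-aryl bond and acetic acid stayed on through its carbonyl oxygen.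

Now we turn to the calculation. The whole holds a single positive charge, and no counterion was included. OrbMol v2 approximates ωB97M-V/def2-TZVPD; a small network trained at this level on like steps corrected its electronic energies. Electronic energies contain no zero-point energy, and a hydrogen moves in this step. Barriers start from the starting form, as gas-phase electronic energy. The computation yields a 7.4 kcal/mol barrier for this step. A single starting conformer lies behind the barrier. The guess of 10.0 kcal/mol for the barrier lay 2.6 kcal/mol too high. The step ends 9.7 kcal/mol below its start. The guess for the end minus the start, -4.0 kcal/mol, came out 5.7 kcal/mol too high.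

Next we walk through the geometry, beginning with the atoms around rhodium. Rh2-O1 goes from 2.06 Å through 2.10 Å at the top of the barrier to 2.18 Å. The angle O1-Rh2-C4 is 97° at the top of the barrier. We then follow the travelling proton. H4-O6 moves from 1.34 Å at the top of the barrier to 0.98 Å in the final form. The angle C4-H4-O6 measures 171° at the top of the barrier. C4-H4 runs from 1.08 Å in the starting form to 1.29 Å at the top of the barrier. The guess of 1.33 Å for C4-H4 at the saddle point was 0.04 Å too long. We finish with the new metal-carbon bond. In the starting form Rh2-C4 is 2.64 Å, at the top of the barrier 2.27 Å, in the final form 2.04 Å. For Rh2-C4 at the transition state the guess was 2.21 Å, 0.06 Å too short.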